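A: On seeing the structures, the forecaster thought of a ring closure within one molecule. Here is the reactant, `C[C:9](=[N+:5]=[N-:4])[C:7](C)=[CH2:8]`, and here the product, `C[C:9]1=[C:7](C)[CH2:8][N:4]=[N:5]1`.

B: Read me the atoms before anything else.

A: C9 carries a methyl group and the diazo unit, N5 bound to C9 and N4 at the end. C9 is also joined to C7, which carries the other methyl group and the methylene end C8. The chain runs N4, N5, C9, C7, C8, five atoms.

B: And the drawn changes?

A: C8-N4 forms, so a ring of five atoms closes. C8-C7 drops to a single bond. C9-C7 rises to a double bond. C9-N5 drops to a single bond. Nothing is drawn as breaking.

B: What did the forecaster make of the two ends that have to meet?

A: The forecaster reasoned that the methylene end would be the open, nucleophilic terminus of the alkene. It thought that the terminal nitrogen would carry the negative polarisation of the diazo unit. The forecaster judged that polarity and orbital coefficients should both suit this connection.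

B: And the cost of bringing them together?

A: The forecaster argued that the chain would already hold the ends close, and that only a slight twist should be needed. On that reasoning it expected a low barrier.

B: What about the position of the saddle point?

A: The forecaster assumed that the closure would release a good deal of energy. It inferred that the transition state should therefore come early. The forecaster pictured the new carbon-nitrogen bond as still long there, and expected it to stand above its final single-bond value.

B: Then the geometry. How far apart are the two ends at the saddle point?

A: The calculation gives a C8-N4 distance of 2.22 Å at the transition state, against a C8-N4 distance of 1.47 Å at the product end of the path. The stationary point has a single imaginary frequency of 517i cm-1, and the path has a single stage.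

B: A distance alone says little about bonding. What do you mean by bond order here?

A: A convention: by bond order is meant the Wiberg bond order in the IAO basis, by charge the IAO charge, at B3LYP-D3(BJ)/def2-SVP. With that, the calculation gives a C8-N4 bond order of 0.44 at the transition state, and C8-N4 stands at 38% of its change in bond order.

B: And the rest of the chain?

A: For the two carbon-carbon bonds the calculation gives a C8-C7 bond order of 1.43 and a C9-C7 bond order of 1.37. On the nitrogen side it gives a C9-N5 bond order of 1.24 and an N5-N4 bond order of 2.09.

B: The forecaster leaned on polarity. What are the charges on the meeting atoms?

A: For the nitrogen the calculation gives a charge of -0.14 e on N4 at the reactant end of the path and a charge of -0.10 e on N4 at the transition state. For the carbon it gives a charge of -0.35 e on C8 at the reactant end of the path and a charge of -0.35 e on C8 at the transition state.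

B: Now the energies. State the convention.

A: It is this: energies are given in electronic energy at ωB97M-V/def2-TZVP//B3LYP-D3(BJ)/def2-SVP in the gas phase, unless something else is named, and a barrier is counted from the minimum at the reactant end of the path. The calculation gives a barrier of 24.0 kcal/mol in electronic energy above the minimum at the reactant end of the path at ωB97M-V/def2-TZVP//B3LYP-D3(BJ)/def2-SVP in the gas phase.

B: And across the whole step?

A: The calculation gives a reaction energy of -18.3 kcal/mol in electronic energy between the minima at the two ends of the path at ωB97M-V/def2-TZVP//B3LYP-D3(BJ)/def2-SVP in the gas phase.

B: Go through the guesses one at a time. The height?

A: On the height, the blind forecast of 17.0 kcal/mol for the barrier in electronic energy above the minimum at the reactant end of the path at ωB97M-V/def2-TZVP//B3LYP-D3(BJ)/def2-SVP in the gas phase came out 7.0 kcal/mol too low.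

B: The place of the saddle point along the path?

A: On that, the blind forecast that the transition state would be early holds: the transition state is early.

B: And the new bond?

A: On its length, the blind forecast of 2.15 Å for C8-N4 at the transition state came out 0.07 Å too short, which counts as a hit.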